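Student: If I quote a barrier for opening this triazine ring, how much does the number depend on the level I name with it?

Tutor: Begin with the ring of atoms in which the bonds change. In `Nc1c[n:3][cH:6][n:8][n:1]1` the labelled atoms N3, C6, N8 and N1 all belong to the six-membered ring; two further ring carbons, one of them bearing the amino group, complete it. At the saddle point the reacting atoms form a ring of six atoms. The whole step is `Nc1c[n:3][cH:6][n:8][n:1]1>>NC(=C[N+:3]#[CH:6])[N:1]=[N-:8]`. Only one bond is cut: C6-N8 breaks. With that bond gone the cycle is an open chain, `[CH:6]#[N+:3]C=C(N)[N:1]=[N-:8]`. At one end of the chain stands C6, which keeps its hydrogen and is now drawn with a triple bond to N3, and N3 carries a formal positive charge. At the other end stands N8, drawn with a double bond to N1 and carrying the formal negative charge. The amino group stays where it was, on the carbon next to N1.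

The saddle point and the minima on both sides of it were optimised once, at B3LYP-D3(BJ)/def2-SVP. Every other level then evaluates the energy on those same structures. That leaves three questions. How high is the climb at the level that found the geometries? What do the other levels make of it? And by how much does each of them move the number?

One convention comes ahead of any energy: energies are given in electronic energy at B3LYP-D3(BJ)/def2-SVP in the gas phase, unless something else is named, and a barrier is counted from the minimum at the reactant end of the path. For the climb itself, the calculation gives a 77.7 kcal/mol barrier in electronic energy above the minimum at the reactant end of the path at B3LYP-D3(BJ)/def2-SVP in the gas phase. Taking away the dispersion correction, the calculation gives a 77.4 kcal/mol barrier in electronic energy above the minimum at the reactant end of the path at B3LYP/def2-SVP//B3LYP-D3(BJ)/def2-SVP in the gas phase. Next in the sequence of names, the calculation gives an 81.9 kcal/mol barrier in electronic energy above the minimum at the reactant end of the path at M06-2X/def2-TZVP//B3LYP-D3(BJ)/def2-SVP in the gas phase. For the remaining level the calculation gives an 83.7 kcal/mol barrier in electronic energy above the minimum at the reactant end of the path at ωB97M-V/def2-TZVP//B3LYP-D3(BJ)/def2-SVP in the gas phase.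

The energy of the open chain against the ring is a separate matter. Here the calculation gives a reaction energy in electronic energy between the minima at the two ends of the path at B3LYP-D3(BJ)/def2-SVP in the gas phase that comes to 72.6 kcal/mol. On the same structures it also gives a reaction energy in electronic energy between the minima at the two ends of the path at B3LYP/def2-SVP//B3LYP-D3(BJ)/def2-SVP in the gas phase that comes to 71.4 kcal/mol. Then comes a reaction energy in electronic energy between the minima at the two ends of the path at M06-2X/def2-TZVP//B3LYP-D3(BJ)/def2-SVP in the gas phase that comes to 76.4 kcal/mol. The calculation closes this series with a reaction energy in electronic energy between the minima at the two ends of the path at ωB97M-V/def2-TZVP//B3LYP-D3(BJ)/def2-SVP in the gas phase that comes to 79.7 kcal/mol.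

Now to your actual question, the shifts of the barrier, in the same order. According to the calculation, at B3LYP-D3(BJ)/def2-SVP, in electronic energy, the D3(BJ) dispersion term moves the barrier, counted from the minimum at the reactant end of the path, by 0.3 kcal/mol, which counts as about the same. According to the calculation, going from B3LYP-D3(BJ)/def2-SVP to M06-2X/def2-TZVP//B3LYP-D3(BJ)/def2-SVP, in electronic energy in the gas phase, raises the barrier, counted from the minimum at the reactant end of the path, by 4.3 kcal/mol. And according to the calculation, going from B3LYP-D3(BJ)/def2-SVP to ωB97M-V/def2-TZVP//B3LYP-D3(BJ)/def2-SVP, in electronic energy in the gas phase, raises the barrier, counted from the minimum at the reactant end of the path, by 6.1 kcal/mol.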